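What barrier does the step `OC([C@H]1C[C@H](CC[N:3]1C)Cc1nn[nH]n1)=O.[CH2:4](C=C)[Br:6]>>C=C[CH2:4][N@@+:3]1(C)CC[C@H](Cc2nn[nH]n2)C[C@@H]1C(=O)O.[Br-:6]` have, and how long are N3-C4 and C4-Br6 at its transition state?

The forecaster thought that the lone pair of N3 would attack C4 from the back and expel bromide in one step. It reasoned that two neutral molecules giving a cation and an anion would make the step harder and the transition state later. It also reasoned that the neighbouring vinyl group would make the allylic carbon C4 a good electrophile. Bromide was expected to be a good leaving group, and the tertiary amine was thought to be fairly electron-rich. The forecaster judged that the carboxylic acid group next to N3 would reduce its nucleophilicity slightly. It considered the acidic hydrogens of the substrate the most important factor. It reasoned that the carboxylic acid hydrogen could reach the departing bromine and that the tetrazole hydrogen might help too. Such a contact should stabilise the growing bromide charge substantially and bring the barrier down. The forecaster thought that the same contact would make the transition state somewhat earlier. It still expected a clearly stretched leaving bond and a forming N3-C4 bond noticeably longer than in the product.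

The drawing shows a displacement of halide from an alkyl halide by a tertiary amine.

In the drawing, N3 is a ring atom bearing a methyl group, N3-C4 forms and C4-Br6 breaks. In the products, N3 carries a positive charge and bromide stands apart as the anion.

Geometries and energies were produced by OrbMol v2 (a neural network potential). The scale is gas-phase electronic energy, from the isolated molecules, unless said otherwise.

How high is the step? The calculation arrives at a barrier that comes to 22.4 kcal/mol. The blind guess of 13.0 kcal/mol for the barrier proved 9.4 kcal/mol too low. The barrier rests on one initial conformer.

Now the geometry. Wiberg bond orders and charges stem from GFN2-xTB. The two changing bonds carry a bond order of 0.38 for N3-C4 in the transition structure and a bond order of 0.42 for C4-Br6. The three reacting atoms stand with N3-C4-Br6 at 161° at the transition state.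

Next comes the leaving bond. The reactant has C4-Br6 measuring 1.96 Å at the reactant end, and the saddle point has C4-Br6 measuring 2.60 Å at the transition state. The forecast of 2.50 Å for C4-Br6 ended up 0.10 Å too short.

The forming bond remains. The computed saddle point has N3-C4 of length 1.95 Å in the transition structure, and the product has N3-C4 measuring 1.52 Å at the product end. The blind guess of 2.10 Å for N3-C4 at the transition state turned out 0.15 Å too long. The potential mimics ωB97M-V with def2-TZVPD.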